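`CC(=O)[N-:4]/[N+:1](C)=[N:5]/C.C1CC1[CH:9]=[CH2:6]>>CC(=O)[N:4]1[N:1](C)[N:5](C)[CH2:6][C@@H:9]1C1CC1`.

`CC(=O)[N-:4]/[N+:1](C)=[N:5]/C.COC[CH:9]=[CH2:6]>>COC[C@H:9]1[N:4](C(C)=O)[N:1](C)[N:5](C)[CH2:6]1`.

The two reactions drawn here belong to one class: read from left to right, each is a 1,3-dipolar cycloaddition of an azimine to an alkene.

The single change between the two structures is the group on C9 of the alkene: the cyclopropyl member carries a cyclopropyl group at this atom, the methoxymethyl member a methoxymethyl group, joined through its methylene carbon, which bears the ether oxygen. The alkene is vinylcyclopropane in the cyclopropyl member and allyl methyl ether in the methoxymethyl member. Both members share one azimine, a chain of three nitrogen atoms. Its central atom N1 bears a methyl group and a positive formal charge; the terminal N4 bears an acetyl group and a negative formal charge; the terminal N5 bears a methyl group and is doubly bonded to N1. The alkene carbon C6 is a methylene end, and C9 is its partner in the double bond. In both members N5-C6 forms and N4-C9 forms. This places the changed group directly on an atom that takes up a new bond. N5-N1 drops to a single bond, C6-C9 drops to a single bond, and no bond breaks. Each product is a neutral triazolidine, a saturated five-membered ring of three nitrogen atoms and two carbon atoms, with the acetyl group and both methyl groups on its nitrogens.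

Each structure is optimised at B3LYP-D3(BJ)/def2-SVP, and the harmonic frequencies are computed on it at the same level; all barriers here come from one level, B3LYP-D3(BJ)/def2-SVP, in the gas phase; for either member a barrier is the height above the separated molecules; no lower barrier is named where the two lie within 1.0 kcal/mol; for the free energies every molecule counts as an ideal gas at 1 atm and 298.15 K; at the saddle point the two molecules move as one: of two molecules' translation and rotation only one molecule's is left, and the free energy counts that loss where the electronic energy does not.

The cyclopropyl member comes to a barrier of 5.4 kcal/mol in electronic energy, the methoxymethyl member to one of 3.6 kcal/mol: the two lie 1.8 kcal/mol apart, and the methoxymethyl member has the lower barrier.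

In free energy, the cyclopropyl member has a barrier of 21.7 kcal/mol and the methoxymethyl member one of 19.9 kcal/mol; between the two lies a gap of 1.8 kcal/mol, the methoxymethyl member being the lower.

From electronic energy to free energy the cyclopropyl member's barrier moves by +16.3 kcal/mol and the methoxymethyl member's by +16.3 kcal/mol; the gap, the methoxymethyl member's barrier less the cyclopropyl member's, stays at -1.8 kcal/mol: unchanged to the tenth.

For the 192 pairs counted in this class, which 165 reactions make up, 15.6 kcal/mol is the median size of a barrier's move and 0.5 kcal/mol that of a gap's; eight of ten gaps move by 0.9 kcal/mol or less; of the 120 pairs whose gap is called in electronic energy, the order in free energy is the same in 101, the reverse in none and too close to call in 19; this pair is among those counted.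

As for a further pair of this class, the estimate of the gap in free energy is the gap in electronic energy, to within 0.9 kcal/mol in eight cases of ten; against a gap's 0.5 kcal/mol, a barrier's own median move is 15.6 kcal/mol: twice as much or more; what is counted is what the change of the kind of energy does to a pair's gap, not the error of the harmonic treatment.

Here the gap moves by 0.0 kcal/mol, which is within the allowance of 0.9 kcal/mol; the order of the two holds, with the methoxymethyl member the lower in electronic energy as in free energy.

How often such an estimate holds was counted on some computed cases of the class; for further cases it may hold less often.

Outside that comparison, on the same geometries, the more reliable ωB97M-V/def2-TZVP gives electronic barriers of 12.8 kcal/mol for the cyclopropyl member and 12.2 kcal/mol for the methoxymethyl member. By those values the two barriers are too close to rank. In free energy, by the same corrections as above, they become 29.1 kcal/mol for the cyclopropyl member and 28.5 kcal/mol for the methoxymethyl member, so there the two barriers are too close to rank.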